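For the step `N#C[C:1]1(C#N)[CH2:6][N:3]1c1ccccc1Cl>>N#C[C-:1](C#N)[N+:3](c1ccccc1Cl)=[CH2:6]`, which bonds change, how far have they come at the transition state, and how high is the climb?

C1-C6 breaks and N3-C6 rises to a double bond. N3 stays bonded to C1 on both sides of the arrow. The step drawn here, read from left to right, is a ring opening of an aziridine to an azomethine ylide.

The reactant holds a three-membered ring made of two carbons and one nitrogen. Within it, C1 carries two cyano groups, C6 is a methylene carbon, and N3 carries a phenyl ring with a chlorine on the position next to the point of attachment. On the product side that small ring is open. C1 keeps both cyano groups and bears a formal minus charge, N3 bears a formal plus charge, and C6 is a methylene end doubly bonded to N3. By bond order is meant the Wiberg bond order in the IAO basis, by charge the IAO charge.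

The drawings leave several matters open. How long is the breaking bond at the saddle point? How much bonding remains in it, and how much has N3-C6 gained? Where between reactant and product does the saddle point lie? Is charge collecting on C1 by then?

The optimised structures have C1-C6 measuring 1.52 Å at the reactant end of the path and C1-C6 measuring 2.03 Å at the transition state. The bonding at that point comes out as C1-C6 with a bond order of 0.49 and N3-C6 with a bond order of 1.23. C1-C6 stands at 62% of its change in bond order. As for the position on the path, the saddle point is late, and the path runs in one stage. This saddle point has a single imaginary frequency of 443i cm-1.

Now the charges. Side by side stand C1 with a charge of 0.05 e at the reactant end of the path and C1 with a charge of -0.05 e at the transition state. The other end of the breaking bond shows C6 with a charge of -0.11 e at the reactant end of the path and C6 with a charge of -0.08 e at the transition state.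

That leaves the height of the climb. Barriers are counted from the reactant at its lowest located minimum; unless something else is named they are given in electronic energy, in the gas phase, at B3LYP-D3(BJ)/def2-SVP. How much does the answer depend on the functional and the basis set? Keeping the structures of the saddle point and of the minima on both sides as B3LYP-D3(BJ)/def2-SVP gave them, the barrier in electronic energy above the reactant at its lowest located minimum in the gas phase is 26.4 kcal/mol at B3LYP-D3(BJ)/def2-SVP, 26.6 kcal/mol at B3LYP/6-31G(d), 27.6 kcal/mol at B3LYP-D3(BJ)/6-31G(d) and 30.1 kcal/mol at PBE0-D3(BJ)/def2-SVP.

What does a continuum around the molecule do to this height? For the polar medium, going from the gas phase to a conductor-like polarizable continuum model of acetonitrile at B3LYP-D3(BJ)/def2-SVP, in electronic energy, lowers the barrier, counted from the reactant at its lowest located minimum, by 1.5 kcal/mol. For the other medium, going from the gas phase to a conductor-like polarizable continuum model of toluene at B3LYP-D3(BJ)/def2-SVP, in electronic energy, moves the barrier, counted from the reactant at its lowest located minimum, by 0.8 kcal/mol, which counts as about the same.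

Where does the step end, once the ring is open? The calculation closes it with a reaction energy in electronic energy between the separate, relaxed molecules of the two sides at B3LYP-D3(BJ)/def2-SVP in the gas phase that comes to 0.3 kcal/mol. On the same geometries the more reliable ωB97M-V/def2-TZVP gives this step a reaction energy of +8.3 kcal/mol. ωB97M-V/def2-TZVP also gives this step a barrier of 34.7 kcal/mol, though there it is not clearly the better level.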